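`CC(=O)c1ccc([C@@H:6]2[CH:5]=[CH:1][CH2:2][S@@:7](=O)[O:3]2)cc1`

Look at what sits on the ring carbons of the starting material. C6 carries one hydrogen, the ring oxygen O3 and a benzene ring, and that benzene ring has an acetyl group at the position opposite C6. C2 is a plain methylene, bonded to C1 and to the sulfur S7. C5 and C1 each carry one hydrogen and share the ring's double bond. S7 holds O3 in the ring and a second oxygen outside it, doubly bonded. The reaction as drawn is `CC(=O)c1ccc([C@@H:6]2[CH:5]=[CH:1][CH2:2][S@@:7](=O)[O:3]2)cc1>>CC(=O)c1ccc(/[CH:6]=[CH:5]\[CH:1]=[CH2:2])cc1.O=[S:7]=[O:3]`. The step drawn here, read from left to right, is a retro-hetero-Diels-Alder loss of sulfur dioxide from a sultine to a diene. The starting molecule has a six-membered ring of C6, C5, C1, C2, S7 and O3, with a defined configuration drawn at C6 and at S7. Two bonds break: C2-S7 on one side of the ring and C6-O3 on the other. That opens the ring at two places, and the unit of S7 and its two oxygens leaves as sulfur dioxide, `O=[S:7]=[O:3]`. O3-S7 rises to a double bond. Along the carbon chain, C1-C5 drops to a single bond, while C2-C1 and C5-C6 each rise to a double bond. The organic product `[CH2:2]=[CH:1]/[CH:5]=[CH:6]\c1ccc(C(C)=O)cc1` is an open-chain diene: C2 is now a terminal methylene, C6 bears its hydrogen and the benzene ring, and the C5-C6 double bond is drawn cis. The acetyl group and the benzene ring come through unchanged. At the saddle point the reacting atoms form a ring of six atoms, and its shape is endo. Barriers from the reactant at its lowest located minimum, in electronic energy, in the gas phase, on geometries optimised at B3LYP-D3(BJ)/def2-SVP. From M06-2X/def2-TZVP to ωB97M-V/def2-TZVP this step's barrier goes from 26.0 kcal/mol to 26.0 kcal/mol: by 0.0 kcal/mol. The 82 steps of its class computed alike show -0.1 kcal/mol in the median for that change, eight of ten between -0.9 kcal/mol and +0.4 kcal/mol: this step lies inside that span. The class's median move, -0.1 kcal/mol, is small: what counts on a next step of this class computed alike is the allowance: the barrier at M06-2X/def2-TZVP with the median added came within 0.8 kcal/mol of the barrier at ωB97M-V/def2-TZVP in eight of ten or more of these steps. This step's own sum, 25.9 kcal/mol, misses its barrier at ωB97M-V/def2-TZVP by 0.1 kcal/mol: within the allowance; with nothing added the two barriers lie 0.0 kcal/mol apart; this step is itself among the 82 steps counted.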